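`c12c(c(cc(c2cccc1)Cl)C1O[C@H]([C@@H:8]([C:7](=[O:6])[NH:5][c:4]2cc3c(ncs3)c[cH:1]2)[N:3]=1)C)O`

Look first at C7-N5, the bond that joins the carbonyl carbon C7 to the amide nitrogen N5 in this molecule: `c12c(c(cc(c2cccc1)Cl)C1O[C@H]([C@@H:8]([C:7](=[O:6])[NH:5][c:4]2cc3c(ncs3)c[cH:1]2)[N:3]=1)C)O`. On C7 you find O6 and C8, a ring carbon of the oxazoline, and on N5 you find H5 and C4, a carbon of the benzothiazole. What kind of step is this? No bond forms or breaks: this is a rotation around the carbon-nitrogen bond of an N-aryl amide. What changes between the two forms? C4 and H5 trade places: C4 is on the side of O6 in the form it leaves, H5 in the form it reaches. Where do the figures below come from? Both energies and geometries were taken from OrbMol v2, which is a neural network potential.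

The forecaster worked with the kind of step, the drawing and a short note on the start, and no number, and began by treating C7-N5 as a partial double bond, with electrons from N5 shared into the carbonyl. Rotation had to undo that overlap, the forecaster reasoned, and that placed the saddle point near a perpendicular arrangement with N5 clearly pyramidal. The forecaster also saw H5 reaching toward the ring nitrogen N3 and the hydrogen on C1 touching O6, two contacts that twisting would lose, and this pushed the estimate up a little. The fused aryl group on N5 seemed to compete for the lone pair, and at the saddle point that freed pair could turn toward the ring and recover some conjugation, both of which pulled the estimate down. The electron-withdrawing C8 was taken to offset part of that pull by sharpening the demand of the carbonyl. The forecaster therefore began from a simple anilide in the gas phase, added a little for the lost hydrogen bond, and pictured the axis stretching to a near single bond.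

Now turn to the calculation. Gas-phase electronic energy is meant, counted from the starting minimum. It gives a 17.3 kcal/mol barrier. The path began from a single initial conformer. The guess for the barrier, 17.0 kcal/mol, turned out 0.3 kcal/mol too low. The end lies at 0.5 kcal/mol against the start, which counts as level.

How far does the axis stretch? C7-N5 runs from 1.35 Å in the form it leaves to 1.44 Å in the transition structure and to 1.36 Å in the form it reaches. The guess of 1.44 Å for the axis at the saddle point met the computed value. What becomes of the contact from H5 to N3? H5···N3 is 2.2 Å in the form it leaves, 3.5 Å at the transition state and 3.9 Å in the form it reaches. Where do the two groups on N5 go? The torsion angle O6-C7-N5-H5 runs from about 180° through 108° at the saddle to about 0°. In the form it leaves the torsion angle O6-C7-N5-C4 is about 0°, at the saddle point -113°, in the form it reaches about 170°. At the transition state both groups on N5 lean away from O6, one on each face of the carbonyl plane. What happens to the geometry at N5? In the form it leaves the sum of the three bond angles at N5 is 360°, at the saddle point about 350°, in the form it reaches 360°. Does the motion stay on one bond? C8-C7 turns as well on the way, and N5-C4 turns as well on the way. The departure from flat about N5-C4 is about 5° in the form it leaves, about 35° at the saddle and about 80° in the form it reaches. C7-C8 runs from 1.52 Å through 1.54 Å at the saddle to 1.53 Å. Where did the energy model learn its chemistry? OrbMol v2 stands in for ωB97M-V/def2-TZVPD. You have one last limit of the search to keep in mind. Only one of the two paths over the top was computed.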